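`C[Si](C)(C)[C:2]1=[CH:6][C@H:4]2[CH:3]=[CH:1][C@@H:8]1[CH2:9][CH2:5]2`

The forecaster pictured a cage built on the bridgehead carbons C4 and C8. For my own reference, here is the step as drawn: `C[Si](C)(C)[C:2]1=[CH:6][C@H:4]2[CH:3]=[CH:1][C@@H:8]1[CH2:9][CH2:5]2>>C[Si](C)(C)[c:2]1[cH:6][cH:4][cH:3][cH:1][cH:8]1.[CH2:9]=[CH2:5]`. As drawn, from left to right, this step is a retro-Diels-Alder loss of an alkene from a bicyclooctadiene to an arene. Reading the drawing slowly: the reactant has a six-membered ring running C2, C6, C4, C3, C1, C8. C2-C6 and C1-C3 are its two drawn double bonds. The saturated bridge C9-C5 spans the ring from C8 to C4. The trimethylsilyl group stands on C2, and C2 is bonded to C8. Two bonds break, C4-C5 and C8-C9. C9-C5 rises to a double bond, and the two bridge carbons leave as the alkene. The six ring carbons end as the arene of the product, so the drawn single and double bonds of that ring have to even out.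

Now the forecast. The forecaster judged the step strongly downhill with the arene as product. It reasoned that so favourable a step should have a transition state resembling the reactant, an early one. It expected both breaking bonds to be stretched at that point, and it thought they should stop short of being severed. The forecaster argued that silicon on C2 should help C8 tolerate partial unpairing, and it concluded that C8-C9 should be a little the longer of the two. The forecaster thought that breaking two carbon-carbon single bonds at once should be costly, and that an early transition state would feel only part of the gain from the arene. It reasoned that this gain should still keep the barrier under those of simpler cycloreversions that give plain dienes. The silyl group was thought to trim the barrier slightly.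

On to the calculation. The saddle point has a single imaginary frequency of 550i cm-1. Taking the bridge bonds one at a time, the optimised structures have a C4-C5 distance of 1.57 Å at the reactant end of the path and a C4-C5 distance of 2.12 Å at the transition state. The forecast of 2.20 Å for C4-C5 was 0.08 Å too long, which counts as a hit. The other end of the bridge has a C8-C9 distance of 1.57 Å at the reactant end of the path and a C8-C9 distance of 2.10 Å at the transition state. The forecast of 2.26 Å for C8-C9 was 0.16 Å too long. C4-C5 at the transition state, 2.12 Å, and C8-C9, 2.10 Å, are about the same.

Next, the electrons. The charges are IAO charges and the bond orders are of Wiberg's kind, in the IAO basis, at B3LYP-D3(BJ)/def2-SVP. The two bridge bonds stand at a C4-C5 bond order of 0.46 at the transition state and a C8-C9 bond order of 0.48. C4-C5 has covered 51% of the way to its product bond order, and C8-C9 has covered 50% of the way to its product bond order. The two breaking bonds have made 51% of their change in bond order on average. The blind forecast that the transition state would be early does not hold: the transition state is central. C4-C5 and C8-C9 are about equally far along at the transition state. Along the path C4-C5 and C8-C9 change together, and the path has a single stage. In the imaginary mode itself, of the stretching of the two breaking bonds in the imaginary mode, C4-C5 makes up 48%.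

Around the ring, the bonds at C4 have a C4-C6 bond order of 1.20 at the transition state and a C4-C3 bond order of 1.21. Those at C8 have a C2-C8 bond order of 1.18 and a C8-C1 bond order of 1.21. The two drawn double bonds of the ring have a C6-C2 bond order of 1.64 and a C1-C3 bond order of 1.66. The departing bridge has a C9-C5 bond order of 1.43.

Energies last. For these, barriers are counted from the minimum at the reactant end of the path; unless something else is named they are given in enthalpy, in the gas phase, at ωB97M-V/def2-TZVP//B3LYP-D3(BJ)/def2-SVP. The step has a reaction energy in enthalpy between the minima at the two ends of the path at ωB97M-V/def2-TZVP//B3LYP-D3(BJ)/def2-SVP in the gas phase that comes to -1.0 kcal/mol. At this level, that reaction enthalpy lies above the forecaster's guess of a strongly downhill step. The climb comes out as a barrier of 33.7 kcal/mol in enthalpy above the minimum at the reactant end of the path at ωB97M-V/def2-TZVP//B3LYP-D3(BJ)/def2-SVP in the gas phase. The blind forecast of 38.0 kcal/mol for the barrier in enthalpy above the minimum at the reactant end of the path at ωB97M-V/def2-TZVP//B3LYP-D3(BJ)/def2-SVP in the gas phase was 4.3 kcal/mol too high.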